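`C1CC(C[CH2:8][N+:3]#[C-:7])C1`

C8-C7 has to form and C8-N3 has to break. Those are the two bonds that change. I start from `[C-:7]#[N+:3][CH2:8]CC1CCC1`. A ring of four carbons carries a two-carbon chain. The chain ends at C8, a methylene carbon, and C8 holds N3. N3 bears a formal plus charge and is triply bonded to C7, the terminal carbon, which bears a formal minus charge. Now I look at `[N:3]#[C:7][CH2:8]CC1CCC1`. C8 holds C7, and C7 is triply bonded to N3. The ring and the chain are drawn as before. Both ends of the step have the same atoms, and C7 and N3 have traded places. As drawn, from left to right, this step is a rearrangement of an isocyanide to a nitrile.

Now I want a number for the climb. But what is "the barrier" of one saddle point? From where do I count it? How far does it move when the same geometries meet another method? Does a continuum solvent move it?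

I fix the convention before I touch an energy. What follows is electronic energy at ωB97M-V/def2-TZVP on geometries from B3LYP-D3(BJ)/def2-SVP in the gas phase wherever nothing else is named, with each barrier counted from the reactant at its lowest located minimum. On that count, the step carries a 37.7 kcal/mol barrier in electronic energy above the reactant at its lowest located minimum at ωB97M-V/def2-TZVP//B3LYP-D3(BJ)/def2-SVP in the gas phase.

Next, the starting point. This is one molecule, with no partners to separate. I take one more count for the same saddle point. For this step, the calculation has a 37.7 kcal/mol barrier in electronic energy above the minimum at the reactant end of the path at ωB97M-V/def2-TZVP//B3LYP-D3(BJ)/def2-SVP in the gas phase.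

Now the method. I keep the structures and change what evaluates them. Four numbers come out for the one saddle point. With the saddle point and the minima on both sides kept as optimised at B3LYP-D3(BJ)/def2-SVP, the barrier in electronic energy above the reactant at its lowest located minimum in the gas phase comes to 43.3 kcal/mol at B3LYP-D3(BJ)/def2-SVP, 40.3 kcal/mol at B3LYP/6-31G(d), 43.7 kcal/mol at PBE0-D3(BJ)/def2-SVP and 37.7 kcal/mol at ωB97M-V/def2-TZVP. I write down each shift separately. Going from B3LYP-D3(BJ)/def2-SVP to B3LYP/6-31G(d)//B3LYP-D3(BJ)/def2-SVP, in electronic energy in the gas phase, lowers the barrier, counted from the reactant at its lowest located minimum, by 3.0 kcal/mol. The next comparison runs the same way. Going from B3LYP-D3(BJ)/def2-SVP to PBE0-D3(BJ)/def2-SVP//B3LYP-D3(BJ)/def2-SVP, in electronic energy in the gas phase, moves the barrier, counted from the reactant at its lowest located minimum, by 0.5 kcal/mol, which counts as about the same.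

Last, the medium. I have two solvents, each in two continuum models, and I go through them one at a time. I start with the first solvent. Going from the gas phase to a conductor-like polarizable continuum model of acetonitrile at B3LYP-D3(BJ)/def2-SVP, in electronic energy, moves the barrier, counted from the reactant at its lowest located minimum, by 0.3 kcal/mol, which counts as about the same. Its second model comes next. Going from the gas phase to the SMD (solvation model based on density) continuum model of acetonitrile at B3LYP-D3(BJ)/def2-SVP, in electronic energy, moves the barrier, counted from the reactant at its lowest located minimum, by 0.3 kcal/mol, which counts as about the same. Then I turn to the other solvent. Going from the gas phase to a conductor-like polarizable continuum model of toluene at B3LYP-D3(BJ)/def2-SVP, in electronic energy, moves the barrier, counted from the reactant at its lowest located minimum, by 0.2 kcal/mol, which counts as about the same. One model remains. Going from the gas phase to the SMD (solvation model based on density) continuum model of toluene at B3LYP-D3(BJ)/def2-SVP, in electronic energy, moves the barrier, counted from the reactant at its lowest located minimum, by 0.2 kcal/mol, which counts as about the same.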